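Two bonds have to be made in `N#C[C:4]1=[CH:3][CH:6]=[CH:2]CC1.N#C[C:7]#[CH:1]>>N#C[C@@:4]12CC[C@@H:2]([CH:6]=[CH:3]1)[C:7](C#N)=[CH:1]2`: C4-C1 and C2-C7. Neither exists in the starting pair, and no bond is drawn as breaking outright. The six-membered ring of `N#C[C:4]1=[CH:3][CH:6]=[CH:2]CC1` holds the double bonds C4-C3 and C6-C2, with a cyano group on C4. The molecule `[CH:1]#[C:7]C#N` brings the triple bond C1-C7, with a cyano group on C7. As drawn in the product, C3-C6 rises to a double bond, C4-C3 and C6-C2 each drop to a single bond, and C1-C7 ends as a double bond. At the transition state the reacting atoms form a ring of six atoms.

The step drawn here, read from left to right, is a Diels-Alder reaction with an alkyne as the dienophile.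

What I want from the calculation is a barrier, and one saddle point can be quoted as several numbers. How high is it? Which kind of energy is being quoted, and from which starting point is it counted? Where does the step end up?

The setting, unless another is named: electronic energy, ωB97M-V/def2-TZVP//B3LYP-D3(BJ)/def2-SVP, the gas phase, with a barrier measured from the separated molecules. The saddle point comes with a barrier of 20.3 kcal/mol at ωB97M-V/def2-TZVP//B3LYP-D3(BJ)/def2-SVP in the gas phase, in electronic energy, above the separated molecules. That is my bare figure to start from.

What happens once zero-point energy goes in? The step then shows a barrier of 21.2 kcal/mol at ωB97M-V/def2-TZVP//B3LYP-D3(BJ)/def2-SVP in the gas phase, in electronic energy with zero-point energy, above the separated molecules. Next the saddle point has a barrier of 20.5 kcal/mol at ωB97M-V/def2-TZVP//B3LYP-D3(BJ)/def2-SVP in the gas phase, in enthalpy, above the separated molecules. After that the calculation reports a barrier of 32.5 kcal/mol at ωB97M-V/def2-TZVP//B3LYP-D3(BJ)/def2-SVP in the gas phase, in free energy (harmonic, 1 atm), above the separated molecules. A further choice leaves the step with a barrier of 32.8 kcal/mol at ωB97M-V/def2-TZVP//B3LYP-D3(BJ)/def2-SVP in the gas phase, in free energy (low modes after Grimme, 1 atm), above the separated molecules. One more choice remains. The standard state is the agreed concentration at which each dissolved species is counted when a free energy is quoted. Switching it gives a barrier of 30.6 kcal/mol at ωB97M-V/def2-TZVP//B3LYP-D3(BJ)/def2-SVP in the gas phase, in free energy (harmonic, 1 M), above the separated molecules. The same switch on the low-mode figure brings a barrier of 30.9 kcal/mol at ωB97M-V/def2-TZVP//B3LYP-D3(BJ)/def2-SVP in the gas phase, in free energy (low modes after Grimme, 1 M), above the separated molecules.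

From where is the barrier counted? How far apart do the two possible zeros lie? Counted from the complex of the two partners the barrier in electronic energy at B3LYP-D3(BJ)/def2-SVP in the gas phase is 6.6 kcal/mol higher than counted from the separated molecules. The depth of the complex is no sharp number here: in a double-zeta basis close partners borrow each other's basis functions, and that lowers both the complex and the transition state by a few kcal/mol against the separated molecules. Back at the saddle point, the calculation has a barrier of 25.4 kcal/mol at ωB97M-V/def2-TZVP//B3LYP-D3(BJ)/def2-SVP in the gas phase, in electronic energy, above the complex of the two partners. The free-energy count from that start comes to a barrier of 28.7 kcal/mol at ωB97M-V/def2-TZVP//B3LYP-D3(BJ)/def2-SVP in the gas phase, in free energy (harmonic, 1 atm), above the complex of the two partners.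

Where does the step lead? The step shows a reaction energy of -46.0 kcal/mol at ωB97M-V/def2-TZVP//B3LYP-D3(BJ)/def2-SVP in the gas phase, in electronic energy, between the minima at the two ends of the path. It also shows a reaction energy of -40.5 kcal/mol at B3LYP-D3(BJ)/def2-SVP in the gas phase, in electronic energy, between the minima at the two ends of the path.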